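Start with the groups that sit on the reacting atoms, as you find them in this drawing: `NO[C:6]([CH:2]=O)=[CH2:1]>>NO[CH:6]1[C:2](=O)[CH2:1]1`. In this step a carbon-carbon bond forms, a carbon-hydrogen bond forms, a carbon-hydrogen bond breaks and a carbon-carbon double bond becomes a single bond; the steps of its class, steps that start from one molecule, taken from a public data set and computed anew, all share this pattern of bonds between the same elements. In the steps of one class the same bonds change and the same ones share an atom; the members have at most 9 non-hydrogen atoms.

What is the reactant, then? It is an open chain of three carbons with a terminal methylene, C1, joined by a double bond to C6. C6 carries an oxygen, and that oxygen carries an amino group, which gives you an aminooxy group on the alkene carbon. C6 is also bonded to C2, an aldehyde carbon, which bears the carbonyl oxygen and the hydrogen H2. Which bonds change at C2? Look at the hydrogen: C2-H2 breaks, and C6-H2 forms, with the hydrogen now on the carbon that bears the aminooxy group. And the methylene carbon? C2-C1 forms, linking C1 to the carbonyl carbon, and C6-C1 drops to a single bond. At the saddle point the reacting atoms C1, C2, C6 and H2 form a ring of four atoms. What is new in the product? You now have a ketone in a three-membered carbon ring: C2 is the carbonyl carbon of that ring, C1 is a ring methylene, and C6 bears the former H2 and the aminooxy group.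

B3LYP-D3(BJ)/def2-SVP for energies, geometries and harmonic frequencies alike, an ideal gas at 298.15 K and 1 atm; in this class one molecule passes through the saddle point, and barriers count from the minimum at the reactant end of the path. Three terms lead from the electronic barrier to the free energy of activation: zero-point energy, thermal enthalpy, and minus the temperature times the entropy, each as a change. This step's barrier: 84.6 kcal/mol in electronic energy, 81.8 kcal/mol in free energy; the correction is -2.8 kcal/mol. 53 of this class's steps give a median correction of -3.0 kcal/mol; their middle four fifths span -4.1 kcal/mol to -1.1 kcal/mol; the step told here lies inside that range. With only the electronic barrier of a further step in hand: take off 3.0 kcal/mol, keep 1.9 kcal/mol as margin; at least four of five counted steps lay inside. On this step the rule predicts 81.6 kcal/mol, the calculation finds 81.8 kcal/mol, 0.2 kcal/mol away, inside the margin.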